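`CC(=O)[C:7]([CH:2]=[CH2:8])=[CH2:4].c1cc(C[CH:3]=[O:6])co1`

An acetyl group sits on C7, and a furan ring stands one methylene away from C3, in `CC(=O)[C:7]([CH:2]=[CH2:8])=[CH2:4].c1cc(C[CH:3]=[O:6])co1>>CC(=O)[C:7]1=[CH:2][CH2:8][O:6][C@H:3](Cc2ccoc2)[CH2:4]1`. C7 is an inner carbon of the diene, with C2 as its inner neighbour and the methylene ends C4 and C8 on the outside. C3 is the aldehyde carbon, double-bonded to O6. The step drawn here, read from left to right, is a hetero-Diels-Alder reaction of a diene with a heterodienophile. Two new bonds form, C4-C3 and C8-O6. C3-O6 drops to a single bond, as do C4-C7 and C2-C8, while C7-C2 rises to a double bond. The atoms C7, C2, C8, O6, C3 and C4 make up the six-membered ring of the product, and the acetyl group stays on C7.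

What should this cost? The forecaster reasoned that the acetyl group would make the diene a weaker donor. It thought the aldehyde would be an electrophilic partner as well. The forecaster concluded that neither side would offer a strong donor to the other. It expected little charge-transfer help at the transition state. The aldehyde pi bond was thought to be a strong one to give up. For the energy of the whole step, the forecaster expected two pi bonds going over to two sigma bonds to release energy. It thought the enone conjugation in the product would repay only part of the conjugation lost from the diene. The new carbon-oxygen single bond should also recover only part of the lost aldehyde pi bond.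

Now to the calculation, where energies are given in electronic energy at ωB97M-V/def2-TZVP//B3LYP-D3(BJ)/def2-SVP in the gas phase and a barrier is counted from the separated molecules, unless something else is named. This step's numbers are for its exo transition state. The saddle point sits at a barrier of 22.1 kcal/mol above the separated molecules, in electronic energy at ωB97M-V/def2-TZVP//B3LYP-D3(BJ)/def2-SVP in the gas phase. As for this climb, the blind forecast of 27.0 kcal/mol for the barrier in electronic energy above the separated molecules at ωB97M-V/def2-TZVP//B3LYP-D3(BJ)/def2-SVP in the gas phase proved 4.9 kcal/mol too high.

That figure is only the start, and the same saddle point carries other numbers. Zero-point energy is the vibrational energy that a molecule keeps even at absolute zero. Including it brings us to a barrier of 24.0 kcal/mol above the separated molecules, in electronic energy with zero-point energy at ωB97M-V/def2-TZVP//B3LYP-D3(BJ)/def2-SVP in the gas phase. Enthalpy comes next, with a barrier of 23.2 kcal/mol above the separated molecules, in enthalpy at ωB97M-V/def2-TZVP//B3LYP-D3(BJ)/def2-SVP in the gas phase. The harmonic free energy stands at a barrier of 37.5 kcal/mol above the separated molecules, in free energy (harmonic, 1 atm) at ωB97M-V/def2-TZVP//B3LYP-D3(BJ)/def2-SVP in the gas phase. Handling the low modes by Grimme's treatment gives a barrier of 38.4 kcal/mol above the separated molecules, in free energy (low modes after Grimme, 1 atm) at ωB97M-V/def2-TZVP//B3LYP-D3(BJ)/def2-SVP in the gas phase. The last choice is the standard state. The harmonic treatment there gives a barrier of 35.6 kcal/mol above the separated molecules, in free energy (harmonic, 1 M) at ωB97M-V/def2-TZVP//B3LYP-D3(BJ)/def2-SVP in the gas phase. The Grimme treatment gives a barrier of 36.5 kcal/mol above the separated molecules, in free energy (low modes after Grimme, 1 M) at ωB97M-V/def2-TZVP//B3LYP-D3(BJ)/def2-SVP in the gas phase.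

Where does the step lead? The path ends with a -24.3 kcal/mol reaction energy between the minima at the two ends of the path, in electronic energy at ωB97M-V/def2-TZVP//B3LYP-D3(BJ)/def2-SVP in the gas phase. The geometry method gives a -22.2 kcal/mol reaction energy between the minima at the two ends of the path, in electronic energy at B3LYP-D3(BJ)/def2-SVP in the gas phase. The free molecules show a -33.1 kcal/mol reaction energy between the separate, relaxed molecules of the two sides, in electronic energy at ωB97M-V/def2-TZVP//B3LYP-D3(BJ)/def2-SVP in the gas phase. The blind forecast of -20.0 kcal/mol for the reaction energy in electronic energy between the separate, relaxed molecules of the two sides at ωB97M-V/def2-TZVP//B3LYP-D3(BJ)/def2-SVP in the gas phase proved 13.1 kcal/mol too high.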